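How high is the barrier when one aromatic ring has to swing past another? I start from the drawings. The first, compound P, is `c12c(=O)c(cn(c2nc(nc1)N1CCN(C(=O)CC[S:8][c:2]2nn[n:1][n:5]2-[c:7]2[c:6](F)c(c(F)c[cH:3]2)F)CC1)CC)C(=O)O`: a five-membered tetrazole ring carries a fluorinated benzene ring at N5, and from its carbon a sulfur arm runs through an amide into a piperazine ring, which leads on to a fused pair of rings bearing a ketone, a carboxylic acid and an ethyl group. The second, compound Q, is `c1cc[c:9]([c:10](-[c:14]2[c:16]([S:13]CC(=O)Nc3c(cccc3)Cl)nnc[n:12]2)[cH:11]1)[Cl:17]`: a six-membered triazine ring carries a chlorinated benzene ring at C14, and a sulfur arm runs from the neighbouring ring carbon through an amide to another chlorinated benzene ring.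

Each shows a turn about the bond that joins two aromatic rings, through the flat form. Both axes join a ring with several nitrogens to a benzene ring, but the axis of compound P starts at a ring nitrogen, while that of compound Q starts at a ring carbon. A neural network potential named OrbMol v2 provided the energies and structures. Now for the neighbours of each axis, which decide who meets whom on the way through. Around N5-C7 of compound P, C2 bears a sulfur substituent, N1 is bare, C6 bears a fluorine and C3 bears a hydrogen. Around C14-C10 of compound Q, N12 is bare, C16 bears a sulfur substituent, C11 bears a hydrogen and C9 bears a chlorine. The pattern is the same in both drawings, and among these neighbours only the halogen changes.

Compound P comes first, with the tetrazole ring turning against its fluorinated partner. Going through the plane brings C2 of compound P past C3 and N1 past C6. At the saddle point the twist of one ring against the other of compound P comes to 8°; it is about 45° in the form it leaves and about 50° in the form it reaches. Where C2 of compound P passes C3, the nearest approach is S8···H3 at 2.36 Å. Energies are gas-phase electronic energy, counted from the starting form. The path climbs over a barrier of 6.4 kcal/mol for compound P. One starting conformer of each molecule was followed. The step of compound P ends 3.4 kcal/mol above its start.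

Compound Q follows, with the triazine ring turning against its chlorinated partner. Going through the plane brings C16 of compound Q past C11 and N12 past C9. In the form it leaves the twist of one ring against the other of compound Q is about 70°, at the saddle point 4°, in the form it reaches about 80°. At the transition state, where C16 of compound Q meets C11, S13···H11 is down to 2.20 Å. Where N12 of compound Q passes C9, the nearest approach is N12···Cl17 at 2.81 Å. C14-C10 of compound Q keeps the value 1.49 Å from start to end. In the form it leaves the angle C14-C10-C11 of compound Q is 120°, at the saddle point 121°, in the form it reaches 120°. The path here tops out at a saddle point 13.4 kcal/mol above the start for compound Q. The end of compound Q lies at 0.6 kcal/mol against the start, which counts as level. The potential was fitted to ωB97M-V in def2-TZVPD.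

Now I put the two paths side by side. Compound P passes over a barrier 7.0 kcal/mol lower than that of compound Q. Then I look away from the axes, to the fused rings and piperazine of compound P and the chlorinated anilide end of compound Q. The molecules differ in more than the groups next to the axis. One last note to self, for the next read of these drawings. Each molecule has a single located saddle point here, and more may exist.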